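`CN1[CH2:1][CH:9]=[C:6](c2ncco2)[CH2:7]1`

Student: How far along its path does the saddle point lie when this ring gives up dihydrogen, and does this step go with the others of its class?

Tutor: Start with the bonds H1-H7, H1-C1 and C7-H7, the ones to be made and broken in `CN1[CH2:1][CH:9]=[C:6](c2ncco2)[CH2:7]1>>Cn1[cH:1][cH:9][c:6](-c2ncco2)[cH:7]1.[H][H]`. As drawn, from left to right, this step is a loss of dihydrogen from a five-membered ring (a 1,4-elimination across the ring).

Let us take the structures slowly. The reactant, `CN1[CH2:1][CH:9]=[C:6](c2ncco2)[CH2:7]1`, has a five-membered ring of one nitrogen and four carbons. Walk round it from the nitrogen: C1, C9, C6, C7, and back to the nitrogen. The nitrogen carries a methyl group. C1 and C7 are the two ring carbons bonded to that nitrogen, and each of them is a methylene carbon with two hydrogens. H1 is one of the hydrogens on C1, and H7 is one of the hydrogens on C7. C9 and C6 are joined by the one double bond of the ring. C9 carries a single hydrogen. C6 carries an oxazole ring, attached through the carbon that stands between the nitrogen and the oxygen of that ring.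

Now look at what stands next to each reacting carbon. C1 has the ring nitrogen on one side and C9, with its hydrogen, on the other. C7 has the ring nitrogen on one side and C6, with the oxazole ring, on the other.

Now the changes themselves. H1-C1 breaks and C7-H7 breaks. H1-H7 forms, a new bond between two atoms that start out on different ring carbons, and these two atoms leave as the molecule `[H][H]`. C1 and C7 each keep one hydrogen. Within the ring, C1-C9 rises to a double bond, C6-C7 rises to a double bond, and C9-C6 drops to a single bond. The ring stays closed throughout, and its nitrogen keeps the methyl group. C6 keeps the oxazole ring. The organic product, `Cn1ccc(-c2ncco2)c1`, is a pyrrole with these two groups in place.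

A bond's progress is the share made of its change in Wiberg bond order from end to end of the path; the energies, electronic, in the gas phase, at B3LYP-D3(BJ)/def2-SVP, count from the minimum at the reactant end of the path. This step's barrier is 45.7 kcal/mol and its reaction energy +2.5 kcal/mol. At the saddle point H1-H7 measures 1.12 Å (bond order 0.39), H1-C1 measures 1.52 Å (bond order 0.47) and C7-H7 measures 1.48 Å (bond order 0.49). There the three forming and breaking bonds have come 45% of their way on the mean; in its class, 128 steps computed alike, the median is 47% and eight of ten lie between 45% and 55%: this step lies at the lower edge of that span, within a point of its end. Up to a reaction energy of +10.1 kcal/mol, their median, these steps make up the less uphill half, with saddle points at a median of 45%; the other half at 48%: in this class the bonds have come less far at the saddle points of the less uphill steps; this step is of the less uphill half. Three classes computed alike, in the order of their median reaction energies, each with that median and with the median of how far the bonds have come at its saddle points: a 1,3-dipolar cycloaddition of an azomethine ylide to an alkyne, 123 steps: -67.2 kcal/mol, 21%; a [2+2] cycloaddition of two ketenes to a 4-alkylidene beta-lactone (the diketene type), 251 steps: -30.8 kcal/mol, 33%; this step's class, 128 steps: +10.1 kcal/mol, 47%. On a next step of this step's class allow for 8 points to either side of the class's median: eight of ten or more of its steps lie within that; less far the less uphill that next step is.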